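`CC(C)(C)[C:8]([S:6][CH2:4][CH:1]=[CH2:9])=[CH2:3]>>CC(C)(C)[C:8](=[S:6])[CH2:3][CH2:9][CH:1]=[CH2:4]`

`COC(=O)c1ccc([C:8]([S:6][CH2:4][CH:1]=[CH2:9])=[CH2:3])cc1>>COC(=O)c1ccc([C:8](=[S:6])[CH2:3][CH2:9][CH:1]=[CH2:4])cc1`

The pair shown is made of two reactions of a single class: from left to right as drawn, a Claisen-type [3,3]-sigmatropic rearrangement of an allyl vinyl or allyl aryl ether, sulfide or amine each time.

The two reactions differ at a single position: the group on C8 is tert-butyl in the tert-butyl member and 4-(methoxycarbonyl)phenyl in the 4-(methoxycarbonyl)phenyl member. On the left-hand side of each reaction stands an open-chain sulfide. Its sulfur atom S6 links two groups: an allyl group, joined through its methylene carbon C4 and carrying the double bond C1-C9, and a substituted vinyl unit, joined through C8 and carrying the double bond C3-C8, with C3 as its methylene end. On the right-hand side stands an open-chain thioketone, in which C8 is doubly bonded to S6 and also carries a chain running through C3, C9 and C1 to a terminal double bond at C4. In both members, a new single bond C3-C9 forms and S6-C4 breaks. C8-S6 rises to a double bond and C4-C1 rises to a double bond, while C3-C8 drops to a single bond and C1-C9 drops to a single bond. The changed group stands on C8 on both sides, directly on an atom whose bonds change. In the tert-butyl member, C8 carries a quaternary carbon bearing three methyl groups. In the 4-(methoxycarbonyl)phenyl member, C8 carries a benzene ring, and the ester group sits further off, para to the ring carbon bonded to C8.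

The reaction energies compared are electronic ones, from the single level B3LYP-D3(BJ)/def2-SVP; lower means further towards the negative; at 1.0 kcal/mol or less apart, two reaction energies are too close to call; the same structures, those optimised in the gas phase, are used in both media; for both members the reaction energy is taken between the reactant and the product, each at its lowest located minimum, right-hand side less left-hand side.

In the gas phase, -6.1 kcal/mol is computed as the reaction energy of the tert-butyl member, -4.5 kcal/mol as that of the 4-(methoxycarbonyl)phenyl member: a difference of 1.6 kcal/mol, and the tert-butyl member lies lower.

Taken in a conductor-like polarizable continuum model of toluene, the reaction energy is -6.1 kcal/mol in the tert-butyl member's case and -4.9 kcal/mol in the 4-(methoxycarbonyl)phenyl member's; the tert-butyl member's reaction energy is the lower of the two, by 1.2 kcal/mol.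

Run the 4-(methoxycarbonyl)phenyl member's reaction forwards and the tert-butyl member's backwards, on paper: the energy of that exchange is the 4-(methoxycarbonyl)phenyl member's reaction energy less the tert-butyl member's.

Putting the conductor-like model of toluene in place of the gas phase shifts the tert-butyl member's reaction energy by 0.0 kcal/mol and the 4-(methoxycarbonyl)phenyl member's by -0.4 kcal/mol: the difference goes from +1.6 kcal/mol to +1.2 kcal/mol, a change of 0.4 kcal/mol.

For 1,477 pairs from 1,515 reactions of the class, this change of medium shifts a reaction energy by 0.6 kcal/mol and the difference within a pair by 0.3 kcal/mol, median sizes; in eight pairs out of ten the difference changes by at most 0.6 kcal/mol; ranking is possible in the gas phase for 1,083 pairs: in the conductor-like model of toluene the ranking comes out the same in 1,015, opposite in none, too close to call in 68; that count includes this pair.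

If the pair is a new one of this class, the difference in the gas phase is kept as the estimate in the conductor-like model of toluene, with 0.6 kcal/mol either way covering eight cases out of ten; the ranking is kept in 1,015 of 1,083 ranked pairs; for a single reaction energy the median shift is 0.6 kcal/mol, two times the difference's 0.3 kcal/mol or more; the accuracy of the continuum model is not what these counts test.

This pair: a change of 0.4 kcal/mol in the difference, within the 0.6 kcal/mol that covers eight pairs in ten; in the gas phase as in the conductor-like model of toluene, the lower reaction energy belongs to the tert-butyl member.

How often such an estimate holds was counted on some computed cases of the class; for further cases it may hold less often.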